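What can be said before any calculation? Only what the drawings show. The diene `C/[CH:7]=[CH:5]/[CH:1]=[CH2:2]` carries a methyl group on its terminus C7, and its other terminus C2 is a plain methylene end. The aldehyde `Fc1cc(F)cc(C[CH:3]=[O:6])c1` has a hydrogen and a methylene link on its carbonyl carbon C3, and that link leads to a difluorophenyl ring. O6 carries no substituent.

Which atoms can join? The labels allow two directions. In the meta direction, drawn as `C/[CH:7]=[CH:5]/[CH:1]=[CH2:2].Fc1cc(F)cc(C[CH:3]=[O:6])c1>>C[C@@H:7]1[CH:5]=[CH:1][CH2:2][C@@H:3](Cc2cc(F)cc(F)c2)[O:6]1`, C2-C3 forms and C7-O6 forms. In the ortho direction, drawn as `C/[CH:7]=[CH:5]/[CH:1]=[CH2:2].Fc1cc(F)cc(C[CH:3]=[O:6])c1>>C[C@@H:7]1[CH:5]=[CH:1][CH2:2][O:6][C@H:3]1Cc1cc(F)cc(F)c1`, C7-C3 forms and C2-O6 forms. In both directions C1-C5 rises to a double bond, and C2-C1, C5-C7 and C3-O6 each drop to a single bond. Each direction comes in an endo and an exo form, giving four paths from one pair of starting molecules. The exo meta product `C[C@@H:7]1[CH:5]=[CH:1][CH2:2][C@@H:3](Cc2cc(F)cc(F)c2)[O:6]1` and the endo meta product `C[C@H:7]1[CH:5]=[CH:1][CH2:2][C@@H:3](Cc2cc(F)cc(F)c2)[O:6]1` differ in the drawn configuration at C7. The endo ortho product `C[C@@H:7]1[CH:5]=[CH:1][CH2:2][O:6][C@@H:3]1Cc1cc(F)cc(F)c1` and the exo ortho product `C[C@@H:7]1[CH:5]=[CH:1][CH2:2][O:6][C@H:3]1Cc1cc(F)cc(F)c1` differ at C3. At the transition state the reacting atoms form a ring of six atoms on each path.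

What might one guess from this alone? The forecaster reasoned that the methyl group on C7 would place the largest frontier coefficient of the diene on C2. It reasoned that C3 would carry the largest coefficient of the aldehyde, and that joining C2 to C3 would give the best overlap. The forecaster expected that both meta paths would have lower barriers than both ortho paths, where the new carbon-carbon bond would join two substituted atoms. The forecaster expected that the endo meta path would have the lowest barrier, and that the exo meta path would come just above it, as the endo approach would gain contact between the difluorophenyl ring and the diene. The forecaster expected that the exo ortho path would lie below the endo ortho path, since the endo approach would bring the benzyl group next to the methyl group on C7.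

Any test of this needs a stated convention: energies are given in electronic energy at ωB97M-V/def2-TZVP//B3LYP-D3(BJ)/def2-SVP in the gas phase and a barrier is counted from the separated molecules, unless something else is named. The sequence of the four paths: the blind forecast that the barriers would rise in the order the endo meta path, the exo meta path, the exo ortho path and the endo ortho path does not hold: in rising order of the barrier in electronic energy above the separated molecules at ωB97M-V/def2-TZVP//B3LYP-D3(BJ)/def2-SVP in the gas phase: the endo meta path, 19.7 kcal/mol, and the exo meta path, 20.6 kcal/mol, about the same; the endo ortho path, 23.7 kcal/mol; the exo ortho path, 25.6 kcal/mol.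

Those heights leave open what each transition state looks like. How far have the new bonds come there? A measure has to be fixed first: by bond order is meant the Wiberg bond order in the IAO basis, by charge the IAO charge, at B3LYP-D3(BJ)/def2-SVP. Take the endo meta path: C2-C3 stands at 52% of its change in bond order at the transition state of the endo meta path, and C7-O6 stands at 31% of its change in bond order. At the transition state of the endo meta path, C7-O6 is less advanced than C2-C3. Its exo partner comes next: C2-C3 stands at 49% of its change in bond order at the transition state of the exo meta path, and C7-O6 stands at 33% of its change in bond order. The ortho paths have their own two bonds. Here C7-C3 stands at 49% of its change in bond order at the transition state of the endo ortho path, and C2-O6 stands at 38% of its change in bond order. Then C7-C3 stands at 46% of its change in bond order at the transition state of the exo ortho path, and C2-O6 stands at 39% of its change in bond order. Where on the path do these saddle points stand? The transition state is central in all four paths.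

Can the two meta barriers be told apart at all? The barrier in electronic energy above the separated molecules at ωB97M-V/def2-TZVP//B3LYP-D3(BJ)/def2-SVP in the gas phase of the exo meta path and that of the endo meta path lie 0.9 kcal/mol apart, which counts as about the same. The endo meta path and the exo meta path lie too close to name a winner. How wide is the gap to the ortho paths? The barrier in electronic energy above the separated molecules at ωB97M-V/def2-TZVP//B3LYP-D3(BJ)/def2-SVP in the gas phase of the endo meta path lies 4.0 kcal/mol below that of the endo ortho path. The barrier in electronic energy above the separated molecules at ωB97M-V/def2-TZVP//B3LYP-D3(BJ)/def2-SVP in the gas phase of the endo meta path lies 5.9 kcal/mol below that of the exo ortho path.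

What differs between the saddle points themselves? The charges are worth checking, atom by atom. At the diene termini the calculation places -0.29 e on C2 at the transition state of the endo meta path and 0.03 e on C7. Its exo partner has -0.30 e on C2 at the transition state of the exo meta path and 0.04 e on C7. The ortho paths show -0.13 e on C7 at the transition state of the endo ortho path and -0.12 e on C2, then -0.14 e on C7 at the transition state of the exo ortho path and -0.12 e on C2. O6 takes part in all four paths. In rising order of the charge on O6 at the transition state: the endo meta path, -0.49 e, and the exo meta path, -0.48 e, about the same; the endo ortho path, -0.45 e, and the exo ortho path, -0.44 e, about the same. Does the charge on O6 go along with the barrier here? Among the four paths, in every pair that differs in both, the lower barrier in electronic energy above the separated molecules at ωB97M-V/def2-TZVP//B3LYP-D3(BJ)/def2-SVP in the gas phase goes with the more negative charge on O6 at the transition state; in one further pair the barrier differs though that charge does not. Now the reaction energies. In rising order of the reaction energy in electronic energy between the separate, relaxed molecules of the two sides at ωB97M-V/def2-TZVP//B3LYP-D3(BJ)/def2-SVP in the gas phase: the endo meta path, -30.5 kcal/mol, and the exo meta path, -29.8 kcal/mol, about the same; the exo ortho path, -27.9 kcal/mol, and the endo ortho path, -27.5 kcal/mol, about the same. Does the reaction energy go along with the barrier here? Among the four paths, in every pair that differs in both, the lower barrier in electronic energy above the separated molecules at ωB97M-V/def2-TZVP//B3LYP-D3(BJ)/def2-SVP in the gas phase goes with the lower reaction energy between the separate, relaxed molecules of the two sides; in one further pair the barrier differs though the reaction energy does not.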